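Start at the reactant end of the path, before any bond has started to change. What is in front of you? Two separate molecules, and the step as drawn runs `C[c:10]1[n:2][cH:9][cH:3][n:6][n:11]1.COC[C:1](C)=[CH2:5]>>COC[C@:1]1(C)[C@H:3]2[CH:9]=[N:2][C@:10](C)([N:11]=[N:6]2)[CH2:5]1`. As drawn, from left to right, this step is a Diels-Alder reaction of an azine with an alkene.

Take the azine, `C[c:10]1[n:2][cH:9][cH:3][n:6][n:11]1`, and walk round it: C10, N2, C9, C3, N6, N11, and back to C10. You have a six-membered ring of three carbons and three nitrogens. N6 and N11 are neighbours, while N2 stands between two carbons. What does each ring carbon carry? C10 bears a methyl group and has N2 and N11 on its two sides. C3 bears a hydrogen and has C9 and N6 on its two sides. C9 bears a hydrogen as well.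

Now the alkene, `COC[C:1](C)=[CH2:5]`. Are its two carbons alike? They are not. C5 is a methylene end with two hydrogens. C1 bears no hydrogen: it carries a methyl group and a methoxymethyl group.

Which atoms meet? Count round the ring and you find two atoms between C10 and C3 on either side: N2 and C9 on one, N11 and N6 on the other. Two bonds form across this ring. The new bond C10-C5 joins the ring carbon bearing the methyl group to the methylene end. The new bond C3-C1 joins the ring carbon bearing the hydrogen to the alkene carbon with its two groups.

What becomes of the bonds already there? C5-C1 drops to a single bond. In the ring, C10-N11, N6-C3, C10-N2 and C9-C3 each drop to a single bond. N11-N6 rises to a double bond, and so does N2-C9.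

Where do you arrive? At `COC[C@:1]1(C)[C@H:3]2[CH:9]=[N:2][C@:10](C)([N:11]=[N:6]2)[CH2:5]1`, a bicycle with C10 and C3 as its bridgeheads. Three bridges of two atoms each link them: N11 and N6, N2 and C9, and C5 and C1. C10 keeps its methyl group and C3 its hydrogen. C1 keeps its methyl and methoxymethyl groups, and C5 remains a methylene between C10 and C1.

Counted from the complex of the two partners, the energies are electronic, at B3LYP-D3(BJ)/def2-SVP in the gas phase; how far a bond has come is measured by the share made of its change in Wiberg bond order from end to end of the path. The step has a barrier of 23.8 kcal/mol and a reaction energy of -4.9 kcal/mol. The saddle point in numbers: C10-C5 2.08 Å (bond order 0.43) and C3-C1 2.17 Å (bond order 0.37). There the two forming bonds have come 43% of their way on the mean; in its class, 210 steps computed alike, the median is 42% and eight of ten lie between 39% and 44%: this step lies at the upper edge of that span. Cut in two at their median reaction energy, -7.0 kcal/mol, these steps part so: the more downhill half has its saddle points at a median of 41%, the other half at 43%: in this class the bonds have come less far at the saddle points of the more downhill steps; this step is of the less downhill half. Three classes, computed alike and ordered by their median reaction energies, each with that median and, behind it, the median of how far the bonds have come at its saddle points: 120 steps of the kind an epoxidation of an alkene by a peracid (the Prilezhaev reaction): -52.6 kcal/mol, 28%; 43 steps of the kind a retro-Diels-Alder loss of an alkene from a bicyclooctadiene to an arene: -10.3 kcal/mol, 50%; this step's own class, 210 steps: -7.0 kcal/mol, 42%. For steps of this kind the more reliable ωB97M-V/def2-TZVP puts the reaction energy about 6 kcal/mol lower than B3LYP-D3(BJ)/def2-SVP does, which would make it about -11 kcal/mol for this step. At ωB97M-V/def2-TZVP the median reaction energy for this step's class would be about -13 kcal/mol in place of -7.0 kcal/mol. At ωB97M-V/def2-TZVP the median reaction energy for the retro-Diels-Alder loss of an alkene from a bicyclooctadiene to an arene would be about -5 kcal/mol in place of -10.3 kcal/mol.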